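Groups first: the left side of `O=[C:7]=[CH:1]/[CH:5]=[C:4](/F)[CH:2]=[CH2:9]>>O=[C:7]1[CH2:9][CH:2]=[C:4](F)[CH:5]=[CH:1]1` has a ketene at one end of an open carbon chain, a vinyl group at the other end, and a fluorine on a chain carbon between them. As drawn, from left to right, this step is a six-electron ring closure of a dienylketene to a cyclohexa-2,4-dienone.

Reading the chain from the oxygen: the oxygen sits on C7, the central carbon of the ketene, and C7 bears no hydrogen. C7 is doubly bonded to C1, which bears one hydrogen and a single bond to C5. C5 also bears one hydrogen and is doubly bonded to C4. C4 bears no hydrogen; the fluorine stands here, along with a single bond to C2. C2 bears one hydrogen and is doubly bonded to C9, the methylene end of the chain with its two hydrogens. Apart from hydrogens, the oxygen on C7 and the fluorine on C4 are the only atoms on these six carbons that lie outside the chain.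

The two chain ends are C7 and C9, and these are the atoms that must become bonded. C7-C9 forms: that is the one new bond, and nothing breaks. The other five changes are changes of bond order, alternating along the chain. C7-C1 drops to a single bond. C1-C5 rises to a double bond. C5-C4 drops to a single bond. C4-C2 rises to a double bond. C2-C9 drops to a single bond. The double bond from C7 to the oxygen stays as drawn.

The product is a six-membered ring of carbons with a ketone in it and two ring double bonds. C7 is now the ketone carbon with two ring neighbours, C9 is a ring methylene beside it, and the fluorine on C4 now stands on a double bond to C2.

Counted from the reactant at its lowest located minimum; in this class one molecule passes through the saddle point; all at B3LYP-D3(BJ)/def2-SVP, geometries and harmonic frequencies too, as an ideal gas at 298.15 K and 1 atm. From electronic to Gibbs free energy a barrier adds three changes: zero-point energy, thermal enthalpy, and entropy times minus the temperature. This reaction's barrier: 13.3 kcal/mol in electronic energy, 14.4 kcal/mol in free energy; the correction is +1.1 kcal/mol. By itself the entropy term is +2.1 kcal/mol: on one molecule's way to the saddle point, translation and nearly all rotation stay as they were. Over 66 counted reactions of the class: a median of +1.3 kcal/mol, +0.7 kcal/mol to +2.1 kcal/mol for four in five; here it lies inside that range. A margin of 0.8 kcal/mol around the electronic barrier plus 1.3 kcal/mol took in at least four in five of these reactions: keep it for a further reaction. This reaction's own sum, 14.6 kcal/mol, misses the computed 14.4 kcal/mol by 0.2 kcal/mol: inside the margin.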